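Bonds to break, as drawn in `CC(=O)c1ccc(-[c:6]2[n:2][s:8][c:5](=O)[o:3]2)s1>>CC(=O)c1ccc([C:6]#[N+:2][S-:8])s1.O=[C:5]=[O:3]`: C6-O3 and S8-C5. No new bond joins atoms that were apart. The five-membered ring of the reactant runs C6, N2, S8, C5, O3, with a carbonyl oxygen outside the ring on C5 and the thiophene, which carries the acetyl group, on C6. Neither the thiophene ring nor the acetyl group has a bond on the drawn list of changes. With both bonds gone, the ring has come apart into two molecules. C5 leaves with O3 and its carbonyl oxygen as carbon dioxide, and the thiophene keeps C6, N2 and S8 as an open chain. C5-O3 rises to a double bond. C6-N2 is drawn as a triple bond on the product side, with a formal plus charge on N2 and a formal minus charge on S8.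

The step drawn here, read from left to right, is a loss of carbon dioxide from a 1,3,4-oxathiazol-2-one to a nitrile sulfide.

Now the geometries. The saddle point and the minima on both sides were optimised at B3LYP-D3(BJ)/def2-SVP, and each other level in these notes is a single point on those structures. Questions to keep open: how high is the barrier at the geometry's own level, what is the reaction energy there, and how far do both numbers differ from level to level? I will take the levels one change at a time: the dispersion term, then the basis set, then the functional with its basis set.

For the bookkeeping, barriers are counted from the reactant at its lowest located minimum; unless something else is named they are given in electronic energy, in the gas phase, at B3LYP-D3(BJ)/def2-SVP.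

Starting at the geometry's own level, the calculation finds a barrier in electronic energy above the reactant at its lowest located minimum at B3LYP-D3(BJ)/def2-SVP in the gas phase that comes to 34.9 kcal/mol. For the two sides of the step, there is a reaction energy in electronic energy between the separate, relaxed molecules of the two sides at B3LYP-D3(BJ)/def2-SVP in the gas phase that comes to 13.0 kcal/mol.

Next comes the level with the dispersion term taken off, and the step shows a barrier in electronic energy above the reactant at its lowest located minimum at B3LYP/def2-SVP//B3LYP-D3(BJ)/def2-SVP in the gas phase that comes to 35.2 kcal/mol. Beside it stands a reaction energy in electronic energy between the separate, relaxed molecules of the two sides at B3LYP/def2-SVP//B3LYP-D3(BJ)/def2-SVP in the gas phase that comes to 8.2 kcal/mol. For the dispersion term itself, at B3LYP-D3(BJ)/def2-SVP, in electronic energy, the D3(BJ) dispersion term moves the barrier, counted from the reactant at its lowest located minimum, by 0.3 kcal/mol, which counts as about the same.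

Now the basis set changes, with the dispersion term back in place, and the step shows a barrier in electronic energy above the reactant at its lowest located minimum at B3LYP-D3(BJ)/6-31G(d)//B3LYP-D3(BJ)/def2-SVP in the gas phase that comes to 36.1 kcal/mol. Beside it stands a reaction energy in electronic energy between the separate, relaxed molecules of the two sides at B3LYP-D3(BJ)/6-31G(d)//B3LYP-D3(BJ)/def2-SVP in the gas phase that comes to 14.3 kcal/mol. As for the shift, going from B3LYP-D3(BJ)/def2-SVP to B3LYP-D3(BJ)/6-31G(d)//B3LYP-D3(BJ)/def2-SVP, in electronic energy in the gas phase, raises the barrier, counted from the reactant at its lowest located minimum, by 1.2 kcal/mol.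

Last comes the level that differs in functional and in basis set, and the step shows a barrier in electronic energy above the reactant at its lowest located minimum at M06-2X/6-311+G(d,p)//B3LYP-D3(BJ)/def2-SVP in the gas phase that comes to 40.3 kcal/mol. Beside it stands a reaction energy in electronic energy between the separate, relaxed molecules of the two sides at M06-2X/6-311+G(d,p)//B3LYP-D3(BJ)/def2-SVP in the gas phase that comes to 15.3 kcal/mol. As for the shift here, going from B3LYP-D3(BJ)/def2-SVP to M06-2X/6-311+G(d,p)//B3LYP-D3(BJ)/def2-SVP, in electronic energy in the gas phase, raises the barrier, counted from the reactant at its lowest located minimum, by 5.4 kcal/mol.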